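What does this step's barrier come to in the two kinds of calculation, and what should I allow for on a next step of its class?

Start with the groups on the reacting atoms in the step as drawn, `CN(O)[C:1](=[CH2:9])[CH2:7][CH2:8][NH2:2]>>CN(O)[C:1]([CH3:9])=[CH2:7].[NH:2]=[CH2:8]`: C1 carries a nitrogen that bears a methyl group and a hydroxyl group, and C1 also holds the methylene end C9 by a double bond. The steps classed with this one are steps that start from one molecule, taken from two public data sets and computed anew; they share one pattern of bonds with it: a carbon-hydrogen bond forms, a carbon-carbon bond breaks, a hydrogen-nitrogen bond breaks, a carbon-carbon single bond becomes a double bond, a carbon-nitrogen single bond becomes a double bond and a carbon-carbon double bond becomes a single bond. For the class it counts which bonds change and which of them share an atom, nothing else in the molecule; no member has more than 10 non-hydrogen atoms.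

Your starting molecule is one open chain: from C1 a single bond runs to C7, then on to C8 and the amino nitrogen N2, which bears H2 and one further hydrogen. C7 and C8 are both methylene carbons. The hydrogen H2 passes from the amine end to the alkene end: N2-H2 breaks and C9-H2 forms. The chain comes apart where C7-C8 breaks. At the saddle point the reacting atoms form a ring of six atoms: H2, N2, C8, C7, C1 and C9. Two molecules come out. C1-C9 drops to a single bond, which leaves C9 a methyl group on C1, and C7-C1 rises to a double bond, which makes C7 the new methylene end: that molecule is `C=C(C)N(C)O`. In `[CH2:8]=[NH:2]`, C8-N2 rises to a double bond, and N2 now bears one hydrogen.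

On geometries from B3LYP-D3(BJ)/def2-SVP throughout: electronic energies in the gas phase, with barriers from the minimum at the reactant end of the path. From B3LYP/def2-SVP to B3LYP-D3(BJ)/def2-SVP this step's barrier goes from 42.8 kcal/mol to 42.2 kcal/mol: by -0.6 kcal/mol. Over 62 steps of the class, computed alike, that change has a median of -0.8 kcal/mol; its middle eight tenths run from -1.5 kcal/mol to -0.2 kcal/mol: this step lies inside that span. For a next step of this class computed alike, add the class's median to its barrier at B3LYP/def2-SVP and allow 0.7 kcal/mol either way for the barrier at B3LYP-D3(BJ)/def2-SVP: of the steps counted, eight of ten or more bear that out. If nothing is added, this step's barrier at B3LYP/def2-SVP is 0.6 kcal/mol off the one at B3LYP-D3(BJ)/def2-SVP; with the median added the sum reads 42.0 kcal/mol and misses by 0.2 kcal/mol: within the allowance. The 62 steps counted include this step.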